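`N#C[C:5]#[N+:1][O-:2].C[C:3]1=[CH:6]CCC1=O>>C[C@:3]12C(=O)CC[C@H:6]1[O:2][N:1]=[C:5]2C#N`

`N#C[C:5]#[N+:1][O-:2].N#C[C:3]1=[CH:6]CCC1=O>>N#C[C:5]1=[N:1][O:2][C@@H:6]2CCC(=O)[C@:3]12C#N`

As drawn, from left to right, either reaction is a 1,3-dipolar cycloaddition of a nitrile oxide to an alkene.

Same in the methyl member and the cyano member: the nitrile oxide, with N1 between C5 and O2 and a cyano group on C5. The partner in each is a cyclopentenone, a five-membered carbon ring with a ketone, and its ring double bond runs between C3 and C6. C3 is bonded directly to the ketone carbon; C6 carries a hydrogen and is bonded to a ring methylene. Two bonds form: C5-C3 and O2-C6. No bond breaks outright as drawn, but C5-N1 drops to a double bond and C3-C6 drops to a single bond. One group differs: C3 carries a methyl group in the methyl member and a cyano group in the cyano member. So the changed group sits directly on a reacting atom, one that gains a bond. Each product is bicyclic: C3, C5, N1, O2 and C6 make a new five-membered ring, fused along C3-C6 to the carbon ring, which keeps its ketone. In the product, C3 has four carbon neighbours: C5, C6, the ketone carbon and the carbon of the changed group.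

Gaps of 1.0 kcal/mol or less are left uncalled; every barrier below is an electronic energy in the gas phase; each structure is the one optimised at B3LYP-D3(BJ)/def2-SVP, whatever the level of its energy; the two barriers have the same kind of zero: the separated molecules. The barriers at B3LYP-D3(BJ)/def2-SVP are 10.4 kcal/mol for the methyl member and 12.2 kcal/mol for the cyano member, a gap of 1.8 kcal/mol with the methyl member as the lower. At B3LYP-D3(BJ)/def2-TZVP, the methyl member has a barrier of 13.0 kcal/mol and the cyano member one of 14.8 kcal/mol; the methyl member's is the lower by 1.8 kcal/mol. The methyl member's barrier moves by +2.6 kcal/mol from B3LYP-D3(BJ)/def2-SVP to B3LYP-D3(BJ)/def2-TZVP, the cyano member's by +2.6 kcal/mol; the gap, the cyano member's barrier less the methyl member's, stays at +1.8 kcal/mol: unchanged to the tenth. With 781 pairs of 884 reactions of this class counted, 2.8 kcal/mol is the median size of a barrier's move and 0.3 kcal/mol that of a gap's; eight of ten gaps move by 0.7 kcal/mol or less; among the 445 pairs with a called gap at B3LYP-D3(BJ)/def2-SVP the order is the same at B3LYP-D3(BJ)/def2-TZVP for 378, the other way round for none and too close to call for 67; the count takes in this pair too. Should a further pair of this class come up, take the gap at B3LYP-D3(BJ)/def2-SVP as the estimate of the gap at B3LYP-D3(BJ)/def2-TZVP, usually to within 0.7 kcal/mol; a single barrier is another matter: its median move, 2.8 kcal/mol, is at least twice the gap's, 0.3 kcal/mol; these numbers are on the change of level alone, not on how true either level is. The gap of this pair moves by 0.0 kcal/mol, which lies within the 0.7 kcal/mol that covers eight cases of ten; the methyl member has the lower barrier at B3LYP-D3(BJ)/def2-SVP and at B3LYP-D3(BJ)/def2-TZVP alike: the order holds.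

How often such an estimate holds was counted on some computed cases of the class; for further cases it may hold less often.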